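A: One thought comes at once on seeing `C[C:2](C)(C1[C@@H:8](O)[C@@H:3]1O)[OH:9]>>C[C:2]1(C)[C@H]([CH:8](O)[OH:9])[C@@H:3]1O`: the unlabeled ring carbon links C2 and C8.

B: Spell out the drawing around that carbon.

A: On the left, C2 carries two methyl groups and the hydroxyl oxygen O9, and it hangs on a three-membered ring. That ring is closed by C8 and C3, each with a hydroxyl group of its own. On the right, C2 stands in a three-membered ring with C3 and the same unlabeled carbon, and C8 now has two hydroxyl groups outside the ring. C2-C3 and C8-O9 form; C8-C3 and C2-O9 break.

B: What did the forecaster make of that?

A: The forecaster reasoned that one exchange of two sigma bonds would run across the unlabeled carbon. O9 would move from C2 to C8 while C3 would move from C8 to C2 in a single event.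

B: How hard did that look from the structures alone?

A: The forecaster pictured an electron-deficient array with partial cationic character on both C2 and C8. It expected the methyl and hydroxyl groups to stabilise that character only somewhat. It judged that orbital overlap would be poor for two shifts through the same centre. It inferred its barrier from that picture.

B: And the geometry of the saddle point?

A: The forecaster expected C2-O9 to be stretched beyond a normal single bond yet unsevered, because O9 would be bridging toward C8. It reasoned that C2-C3 would be longer still, because carbon-carbon bond formation should trail the oxygen migration. It also reasoned that breaking and making would be roughly balanced, so the transition state should lie near the middle of the path.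

B: Then to the calculation. How high is the climb?

A: What follows is electronic energy at ωB97M-V/def2-TZVP on geometries from B3LYP-D3(BJ)/def2-SVP in the gas phase wherever nothing else is named, with each barrier counted from the minimum at the reactant end of the path. For this step, the barrier in electronic energy above the minimum at the reactant end of the path in the gas phase, always with the saddle point and the minima on both sides as optimised at B3LYP-D3(BJ)/def2-SVP, comes to 94.5 kcal/mol at B3LYP-D3(BJ)/def2-SVP, 99.7 kcal/mol at M06-2X/def2-TZVP and 95.7 kcal/mol at ωB97M-V/def2-TZVP. The blind forecast of 44.0 kcal/mol for the barrier in electronic energy above the minimum at the reactant end of the path at ωB97M-V/def2-TZVP//B3LYP-D3(BJ)/def2-SVP in the gas phase came out 51.7 kcal/mol too low.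

B: And the two ends of the path?

A: Between them stands a reaction energy in electronic energy between the minima at the two ends of the path at ωB97M-V/def2-TZVP//B3LYP-D3(BJ)/def2-SVP in the gas phase that comes to -8.8 kcal/mol.

B: Now the saddle point. How far apart are the two carbons of the new bond?

A: The product end has a C2-C3 distance of 1.52 Å at the product end of the path, and the optimised saddle point has a C2-C3 distance of 2.69 Å at the transition state. The forecast of 2.10 Å for C2-C3 came out 0.59 Å too short.

B: The carbon-oxygen bond on C2?

A: It starts from a C2-O9 distance of 1.43 Å at the reactant end of the path and stands at a C2-O9 distance of 1.74 Å at the transition state. The forecast of 1.95 Å for C2-O9 came out 0.21 Å too long.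

B: What of the other two bonds at that point?

A: The same structure has a C8-C3 distance of 2.52 Å beside a C8-O9 distance of 1.68 Å.

B: How do the bonds compare in electronic terms?

A: The charges are IAO charges and the bond orders are of Wiberg's kind, in the IAO basis, at B3LYP-D3(BJ)/def2-SVP. In these terms, the bond order of C2-O9 at the transition state, 0.57, is larger than that of C8-C3, 0.11, and the bond order of C2-C3 at the transition state, 0.19, is smaller than that of C8-O9, 0.61.

B: What charge does the carbon that moves carry?

A: The reactant end has a charge of 0.06 e on C3 at the reactant end of the path, and the saddle point has a charge of -0.35 e on C3 at the transition state.

B: How far has each bond come?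

A: C8-C3 has made 90% of its change in bond order, and C8-O9 has made 63% of its change in bond order. C2-O9 has made 40% of its change in bond order, and C2-C3 has made 19% of its change in bond order.

B: And the sequence?

A: Along the path the bonds change in one stage, and along the path C2-C3 lags behind C8-C3.

B: Across all four bonds?

A: The four forming and breaking bonds have made 53% of their change in bond order on average at the transition state. The blind forecast that the transition state would be central holds: this is a central transition state.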